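On the left of `CCC[C:5]#[N+:6][S-:2].CCOC(=O)[C:3]#[CH:1]>>CCC[c:5]1[n:6][s:2][c:3](C(=O)OCC)[cH:1]1` a propyl group sits on C5, and N6 links C5 to the terminal S2. In the alkyne, C3 carries the ethyl ester group and C1 carries a hydrogen. The step drawn here, read from left to right, is a 1,3-dipolar cycloaddition of a nitrile sulfide to an alkyne. The product holds the propyl group on C5 and the ester group on C3, in a five-membered ring of C5, C1, C3, S2 and N6, closed by the new bonds C5-C1 and S2-C3.

Where do the geometries come from? The saddle point and the minima on both sides were optimised at B3LYP-D3(BJ)/def2-SVP, and every other level here is a single point on those geometries. That leaves three open questions: how high is the barrier at the level of the optimisation, what do the other levels give, and how far does each stand from that first figure?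

First, the height at the level of the optimisation. Barriers are counted from the separated molecules; unless something else is named they are given in electronic energy, in the gas phase, at B3LYP-D3(BJ)/def2-SVP. In the calculation, the step has a barrier of 2.9 kcal/mol in electronic energy above the separated molecules at B3LYP-D3(BJ)/def2-SVP in the gas phase.

Next, the single points on the same saddle point. Two of the levels share a functional and differ in basis set. One of them gives the step a barrier of 2.6 kcal/mol in electronic energy above the separated molecules at PBE0-D3(BJ)/def2-SVP//B3LYP-D3(BJ)/def2-SVP in the gas phase. Its partner gives a barrier of 4.7 kcal/mol in electronic energy above the separated molecules at PBE0-D3(BJ)/def2-TZVP//B3LYP-D3(BJ)/def2-SVP in the gas phase. The next level, with a functional and basis set of its own, gives a barrier of 8.9 kcal/mol in electronic energy above the separated molecules at M06-2X/6-311+G(d,p)//B3LYP-D3(BJ)/def2-SVP in the gas phase. A last pair of levels shares a basis set. Its members give a barrier of 10.1 kcal/mol in electronic energy above the separated molecules at ωB97X-D/def2-TZVP//B3LYP-D3(BJ)/def2-SVP in the gas phase and a barrier of 8.4 kcal/mol in electronic energy above the separated molecules at ωB97M-V/def2-TZVP//B3LYP-D3(BJ)/def2-SVP in the gas phase.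

What about the two ends of the step, the separate reactants and the product? The level of the optimisation has a reaction energy in electronic energy between the separate, relaxed molecules of the two sides at B3LYP-D3(BJ)/def2-SVP in the gas phase that comes to -86.7 kcal/mol. The pair with the shared functional has a reaction energy in electronic energy between the separate, relaxed molecules of the two sides at PBE0-D3(BJ)/def2-SVP//B3LYP-D3(BJ)/def2-SVP in the gas phase that comes to -97.0 kcal/mol, and then a reaction energy in electronic energy between the separate, relaxed molecules of the two sides at PBE0-D3(BJ)/def2-TZVP//B3LYP-D3(BJ)/def2-SVP in the gas phase that comes to -95.3 kcal/mol. The next level has a reaction energy in electronic energy between the separate, relaxed molecules of the two sides at M06-2X/6-311+G(d,p)//B3LYP-D3(BJ)/def2-SVP in the gas phase that comes to -83.6 kcal/mol. The last pair has a reaction energy in electronic energy between the separate, relaxed molecules of the two sides at ωB97X-D/def2-TZVP//B3LYP-D3(BJ)/def2-SVP in the gas phase that comes to -89.1 kcal/mol, and then a reaction energy in electronic energy between the separate, relaxed molecules of the two sides at ωB97M-V/def2-TZVP//B3LYP-D3(BJ)/def2-SVP in the gas phase that comes to -90.8 kcal/mol.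

That leaves the distance of each barrier from the level of the optimisation, taken in the same order. For the pair with the shared functional, set against B3LYP-D3(BJ)/def2-SVP, PBE0-D3(BJ)/def2-SVP//B3LYP-D3(BJ)/def2-SVP moves the barrier, counted from the separated molecules, by 0.3 kcal/mol, which counts as about the same, both in electronic energy in the gas phase. With the second basis set of that pair, set against B3LYP-D3(BJ)/def2-SVP, PBE0-D3(BJ)/def2-TZVP//B3LYP-D3(BJ)/def2-SVP raises the barrier, counted from the separated molecules, by 1.8 kcal/mol, both in electronic energy in the gas phase. Then comes the level with its own basis set: set against B3LYP-D3(BJ)/def2-SVP, M06-2X/6-311+G(d,p)//B3LYP-D3(BJ)/def2-SVP raises the barrier, counted from the separated molecules, by 6.0 kcal/mol, both in electronic energy in the gas phase. Turning to the last pair, set against B3LYP-D3(BJ)/def2-SVP, ωB97X-D/def2-TZVP//B3LYP-D3(BJ)/def2-SVP raises the barrier, counted from the separated molecules, by 7.2 kcal/mol, both in electronic energy in the gas phase. For its second member, set against B3LYP-D3(BJ)/def2-SVP, ωB97M-V/def2-TZVP//B3LYP-D3(BJ)/def2-SVP raises the barrier, counted from the separated molecules, by 5.4 kcal/mol, both in electronic energy in the gas phase.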